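Exam question: for the step `CC(C)[C:5]#[N+:7][C-:3](C)[CH:2]=[CH2:9]>>CC(C)[C:5]1=[N:7][C:3](C)=[CH:2][CH2:9]1`, what does each level of theory do to the barrier and to the reaction energy?

C5-C9 is the bond that has to be made, and as drawn no bond is broken. C3-C2 rises to a double bond, C5-N7 drops to a double bond, and C2-C9 drops to a single bond. In the reactant, C5 carries the isopropyl group and is triply bonded to N7, which bears the formal positive charge. C3 carries the methyl group and the formal negative charge, and the vinyl group on C3 ends in the methylene carbon C9. The product has neither charge. Its ring, as drawn, has five atoms: C5, N7, C3, C2 and C9. As drawn, from left to right, this step is a 1,5-electrocyclisation of a C-vinyl nitrile ylide.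

The saddle point and the minima on both sides were optimised at B3LYP-D3(BJ)/def2-SVP, and that level is the geometry's own. Every other level here is a single point on those geometries. Two questions stay open. How high is the barrier to closing C5-C9 at each level? And what does going from the geometry's own level to another one do to that number? The setting, unless another is named: electronic energy, B3LYP-D3(BJ)/def2-SVP, the gas phase, with a barrier measured from the reactant at its lowest located minimum.

Begin with B3LYP/def2-SVP, which keeps the basis set of the reference level. With B3LYP-D3(BJ)/def2-SVP as the reference, B3LYP/def2-SVP//B3LYP-D3(BJ)/def2-SVP gives a barrier, counted from the reactant at its lowest located minimum, that is 2.1 kcal/mol higher, in electronic energy in the gas phase. Then the basis set changes, first to the one in B3LYP-D3(BJ)/6-31G(d). With B3LYP-D3(BJ)/def2-SVP as the reference, B3LYP-D3(BJ)/6-31G(d)//B3LYP-D3(BJ)/def2-SVP moves the barrier, counted from the reactant at its lowest located minimum, by no more than 0.9 kcal/mol, in electronic energy in the gas phase: the two values count as about the same. The next basis set is the one in B3LYP-D3(BJ)/def2-TZVP. With B3LYP-D3(BJ)/def2-SVP as the reference, B3LYP-D3(BJ)/def2-TZVP//B3LYP-D3(BJ)/def2-SVP moves the barrier, counted from the reactant at its lowest located minimum, by no more than 0.2 kcal/mol, in electronic energy in the gas phase: the two values count as about the same. Another functional enters with ωB97X-D/def2-SVP. With B3LYP-D3(BJ)/def2-SVP as the reference, ωB97X-D/def2-SVP//B3LYP-D3(BJ)/def2-SVP moves the barrier, counted from the reactant at its lowest located minimum, by no more than 1.0 kcal/mol, in electronic energy in the gas phase: the two values count as about the same.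

Now the barriers themselves, in the same order of levels, beginning at the geometry's own level. Keeping the structures of the saddle point and of the minima on both sides as B3LYP-D3(BJ)/def2-SVP gave them, the barrier in electronic energy above the reactant at its lowest located minimum in the gas phase is 12.2 kcal/mol at B3LYP-D3(BJ)/def2-SVP, 14.3 kcal/mol at B3LYP/def2-SVP, 11.3 kcal/mol at B3LYP-D3(BJ)/6-31G(d), 12.0 kcal/mol at B3LYP-D3(BJ)/def2-TZVP, 11.2 kcal/mol at ωB97X-D/def2-SVP and 11.1 kcal/mol at ωB97X-D/def2-TZVP.

The reaction energy is a question of its own: where does the closed ring lie relative to the open reactant? The reference level yields a -42.4 kcal/mol reaction energy at B3LYP-D3(BJ)/def2-SVP in the gas phase, in electronic energy, between the reactant and the product, each at its lowest located minimum. The single points in the same order start with a -40.7 kcal/mol reaction energy at B3LYP/def2-SVP//B3LYP-D3(BJ)/def2-SVP in the gas phase, in electronic energy, between the reactant and the product, each at its lowest located minimum and a -44.5 kcal/mol reaction energy at B3LYP-D3(BJ)/6-31G(d)//B3LYP-D3(BJ)/def2-SVP in the gas phase, in electronic energy, between the reactant and the product, each at its lowest located minimum. Next stand a -40.9 kcal/mol reaction energy at B3LYP-D3(BJ)/def2-TZVP//B3LYP-D3(BJ)/def2-SVP in the gas phase, in electronic energy, between the reactant and the product, each at its lowest located minimum and a -50.9 kcal/mol reaction energy at ωB97X-D/def2-SVP//B3LYP-D3(BJ)/def2-SVP in the gas phase, in electronic energy, between the reactant and the product, each at its lowest located minimum. Closing the series is a -49.4 kcal/mol reaction energy at ωB97X-D/def2-TZVP//B3LYP-D3(BJ)/def2-SVP in the gas phase, in electronic energy, between the reactant and the product, each at its lowest located minimum.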